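Look at the two reactants as drawn before you think about any energy. The methyl member is `[H]/N=[C:7]([C:8](C)=O)\[C:4](C)=[N:9]/[H]` and the hydroxy member is `[H]/N=[C:7]([C:8](=O)O)\[C:4](C)=[N:9]/[H]`. Both carry two imine groups on neighbouring carbons, C7 and C4, and C4 bears a methyl group in each. C7 bears the carbonyl carbon C8. What is changed? Only the group on C8: a methyl group in one member, a hydroxy group in the other. Where does it sit? Directly on a reacting atom. Between reactant and product C8-C4 forms, C7-N9 forms, and the bond that joins C7 and C8 breaks. The products, `[H]/N=[C:7]1\[NH:9][C@@:4]1(C)[C:8](C)=O` and `[H]/N=[C:7]1\[NH:9][C:4]1(C)[C:8](=O)O`, each contain a three-membered ring made of C7, N9 and C4, with the acyl group now attached to C4.

What would you expect from the structures alone? The forecaster pictured the acyl carbon bridging its old and new neighbours at the saddle point. It reasoned that such a bridge would be helped by a carbonyl group that takes up electron density readily. The forecaster judged the ketone carbonyl to be the stronger taker, and it thought that the hydroxy oxygen would damp the acid carbonyl by feeding its own lone pair into it. The forecaster also assumed that the two products would differ too slightly to offset this. The forecaster expected the methyl member to have the lower barrier, with only a narrow gap to the other.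

A word on conventions: energies are given in electronic energy at B3LYP-D3/TZVP in the gas phase, unless something else is named, and a barrier is counted from the reactant as the data set optimised it on its own. The energies are the RGD1 data set's own, at B3LYP-D3/TZVP; the set assigned each saddle point to its reaction with a trained classifier and reports no path followed from any of them at a DFT level; bond orders and charges are ours, at B3LYP-D3(BJ)/def2-SVP on the data set's geometries. On which member comes out below: the blind forecast that the methyl member would have the lower barrier holds: the barrier in electronic energy at B3LYP-D3/TZVP in the gas phase (above the reactant as the data set optimised it on its own) for the methyl member, 69.0 kcal/mol, is lower than that for the hydroxy member, 79.0 kcal/mol. As for the size of the separation, the blind forecast of 2.0 kcal/mol for the gap by which the methyl member would lie below the other, both barriers taken in electronic energy at B3LYP-D3/TZVP in the gas phase (above the reactant as the data set optimised it on its own), came out 8.0 kcal/mol too small. Put from one member to the other, the barrier in electronic energy at B3LYP-D3/TZVP in the gas phase (above the reactant as the data set optimised it on its own) of the hydroxy member lies 10.0 kcal/mol above that of the methyl member.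

Now set the two saddle points side by side; in each the reacting atoms form a ring of four atoms. You need one definition here: bond orders are Wiberg bond orders in the IAO basis and charges are IAO charges, at B3LYP-D3(BJ)/def2-SVP on the data set's geometries. The changed group stands on C8. Begin with the bond that C8 gives up: the share of its change in bond order that C7-C8 has made at the transition state of the methyl member, 80%, and the share of its change in bond order that C8-C7 has made at the transition state of the hydroxy member, 76%, are about the same. Next the bond that C8 makes: the share of its change in bond order that C8-C4 has made at the transition state of the methyl member, 53%, and that at the transition state of the hydroxy member, 50%, are about the same. Then the ring-closing bond: the share of its change in bond order that C7-N9 has made at the transition state of the methyl member, 21%, and that at the transition state of the hydroxy member, 22%, are about the same. Within the methyl member, at the transition state of the methyl member, C7-C8 is further along than C8-C4, and at the transition state of the methyl member, C8-C4 is further along than C7-N9. Within the hydroxy member, at the transition state of the hydroxy member, C8-C7 is further along than C8-C4, and at the transition state of the hydroxy member, C7-N9 is less advanced than C8-C4. In position, the transition state is central in both members.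

What about the charges on the reacting atoms? On the migrating carbon, the charge on C8 at the transition state of the hydroxy member, 0.49 e, is more positive than that at the transition state of the methyl member, 0.40 e. On the carbon it leaves, the charge on C7 at the transition state of the methyl member, 0.16 e, is more negative than that at the transition state of the hydroxy member, 0.20 e. On the carbon it joins, the charge on C4 at the transition state of the methyl member, 0.11 e, is more negative than that at the transition state of the hydroxy member, 0.14 e. On the nitrogen, the charge on N9 at the transition state of the methyl member, -0.60 e, and that at the transition state of the hydroxy member, -0.60 e, are about the same. And the product side: the reaction energy in electronic energy at B3LYP-D3/TZVP in the gas phase (between the molecules of the two sides, each as the data set optimised it on its own) for the methyl member, 17.7 kcal/mol, and that for the hydroxy member, 16.8 kcal/mol, are about the same.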